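`COc1cccc(-c2ccc[c:4]([C:6](=O)[N:7]=[N+:9]=[N-:8])c2)c1`

The ring carbon C4 carries an acyl azide group, and its two neighbours in that ring each bear one hydrogen. One of these neighbours separates C4 from the ring carbon that holds a second benzene ring, so this aryl substituent stands meta to C4. The second ring bears a methoxy group, meta to the bond between the two rings. The molecule thus holds two six-membered rings joined by one carbon-carbon single bond. Attached to C4 is the carbonyl carbon C6, which has a double bond to its oxygen and a single bond to N7. From N7 the azide chain runs through N9, with a formal positive charge, to the terminal N8, with a formal negative charge, and both links in this chain are drawn as double bonds. The reaction as drawn is `COc1cccc(-c2ccc[c:4]([C:6](=O)[N:7]=[N+:9]=[N-:8])c2)c1>>COc1cccc(-c2ccc[c:4]([N:7]=[C:6]=O)c2)c1.[N:9]#[N:8]`.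

As drawn, from left to right, this step is a Curtius rearrangement.

The two sides of the equation can now be compared atom by atom. On the left, C4 is bonded to C6; on the right, C4 is bonded to N7. One new bond therefore forms, C4-N7, and two bonds break, C4-C6 and N7-N9. The nitrogen N7 keeps C6 as a neighbour but exchanges N9 for C4. C6-N7 rises to a double bond, and C6 keeps its double bond to oxygen, so C6 stands between two double bonds in the isocyanate group. That group is attached to the ring through N7, in the position that the acyl azide group held. N9-N8 rises to a triple bond, and these two atoms leave as molecular nitrogen, the second product. Both formal charges are gone on the right, and one molecule has become two. The methoxy group, the second ring and the bond between the rings are drawn identically on both sides, and C4 keeps its two bonds within its ring.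

A bond's progress is the share made of its change in Wiberg bond order from end to end of the path; the energies, electronic, in the gas phase, at B3LYP-D3(BJ)/def2-SVP, count from the minimum at the reactant end of the path. 41.0 kcal/mol up to the saddle point, -47.2 kcal/mol from end to end of the path. The saddle point has C4-N7 at 2.12 Å (bond order 0.18), C4-C6 at 1.56 Å (bond order 0.80) and N7-N9 at 1.76 Å (bond order 0.52). The 165 steps of its class, computed alike, have a median of 35% for how far the three forming and breaking bonds have come at the saddle point, and eight of ten lie between 33% and 36%; here it is 34% on the mean: this step lies at the lower edge of that span, within a point of its end. Halved at the median of their reaction energies, -47.7 kcal/mol, these steps show a median of 35% at the saddle points of the more downhill half and of 35% in the other half: within a point of each other: in this class the two halves do not part; this step is of the less downhill half. Three classes, computed alike and ordered by their median reaction energies, each with that median and, behind it, the median of how far the bonds have come at its saddle points: this step's own class, 165 steps: -47.7 kcal/mol, 35%; 32 steps of the kind a cycloreversion of a primary ozonide to a carbonyl oxide and a carbonyl compound: -10.1 kcal/mol, 54%; 73 steps of the kind a 1,5-shift of an acyl group between the two oxygens of an enol ester of a 1,3-dicarbonyl compound: +0.3 kcal/mol, 50%. On a next step of this step's class allow for 2 points to either side of the class's median: eight of ten or more of its steps lie within that. On the same geometries the more reliable ωB97M-V/def2-TZVP gives this step a barrier of 31.9 kcal/mol and a reaction energy of -55.4 kcal/mol. At ωB97M-V/def2-TZVP the median reaction energy for this step's class would be about -56 kcal/mol in place of -47.7 kcal/mol.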